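`[H]/N=[C:9](\[C:8](N)=[CH:6]/C)[CH2:7][NH2:2]`

The reactant is one open-chain molecule in which C6 bears a methyl group and one hydrogen, C8 bears an amino group, C9 is an imine carbon whose nitrogen carries one hydrogen, and C7 is a methylene group that ties C9 to the amino nitrogen N2: `[H]/N=[C:9](\[C:8](N)=[CH:6]/C)[CH2:7][NH2:2]>>[NH:2]=[CH2:7].C[CH2:6][C:8](N)=[C:9]=N`. This step is classed by the bonds that change in it: a carbon-hydrogen bond forms, a carbon-carbon bond breaks, a hydrogen-nitrogen bond breaks, a carbon-carbon single bond becomes a double bond, a carbon-nitrogen single bond becomes a double bond and a carbon-carbon double bond becomes a single bond; the other members are steps that start from one molecule, taken from two public data sets and computed anew, that share this pattern. The sorting looks at the changing bonds and at which of them share an atom, at nothing beyond in the molecule; the members hold up to 10 non-hydrogen atoms. The reacting atoms lie along one chain: C6 is doubly bonded to C8, C8 singly to C9, C9 singly to C7, C7 singly to N2, and N2 carries H2. One molecule gives two, and the link between them is C7-C9, which breaks. H2 moves from N2 to C6: the N2-H2 bond breaks and the C6-H2 bond forms, in the same step. C7-N2 rises to a double bond, C9-C8 rises to a double bond, and C8-C6 drops to a single bond. At the saddle point the reacting atoms H2, N2, C7, C9, C8 and C6 form a ring of six atoms. The products are methanimine, whose N2 now bears one hydrogen and a double bond to C7, and a ketenimine, whose C9 now bears double bonds on both sides, to C8 and to its nitrogen, and whose C6 now bears two hydrogens, the former H2 among them, and the methyl group. In this class one molecule passes through the saddle point; level, geometries and harmonic frequencies: B3LYP-D3(BJ)/def2-SVP; an ideal gas, 298.15 K, 1 atm; barriers count from the minimum at the reactant end of the path. Three terms lead from the electronic barrier to the free energy of activation: zero-point energy, thermal enthalpy, and minus the temperature times the entropy, each as a change. The electronic barrier of this step, 55.0 kcal/mol, becomes 51.9 kcal/mol in free energy: the correction amounts to -3.1 kcal/mol. Over 44 counted steps of the class: a median correction of -4.2 kcal/mol, -5.0 kcal/mol to -2.7 kcal/mol for four in five; this step's correction lies inside that range. A margin of 1.5 kcal/mol around the electronic barrier less 4.2 kcal/mol took in at least four in five of these steps: keep it for a further step. Here: 55.0 kcal/mol less 4.2 kcal/mol leaves 50.8 kcal/mol, against 51.9 kcal/mol computed: 1.1 kcal/mol apart, inside the margin.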